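One bond has to break in `C[Si](C)(C)C[C:4]1=[CH:8][C:1](=O)[C:6]1(C)C>>C[Si](C)(C)C[C:4](=[C:6](C)C)[CH:8]=[C:1]=O`: C1-C6. The drawing shows no new bond between atoms that were apart. C1, C8, C4 and C6 make up a ring of four carbons, with the carbonyl group on C1, two methyl groups on C6 and the trimethylsilylmethyl group on C4. With C1-C6 lost, the ring is open. C8-C4 drops to a single bond, C4-C6 rises to a double bond and C1-C8 rises to a double bond. The step drawn here, read from left to right, is an electrocyclic ring opening of a cyclobutenone to a vinylketene.

The saddle point and the minima on both sides were optimised at B3LYP-D3(BJ)/def2-SVP, and every other level here is a single point on those geometries. How high is the barrier for this change, and how far does the number differ from level to level? Which way does each single point shift it? What follows is electronic energy at B3LYP-D3(BJ)/def2-SVP in the gas phase wherever nothing else is named, with each barrier counted from the reactant at its lowest located minimum.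

The shifts come ahead of the barriers, level by level. To begin with, set against B3LYP-D3(BJ)/def2-SVP, B3LYP/6-31G(d)//B3LYP-D3(BJ)/def2-SVP raises the barrier, counted from the reactant at its lowest located minimum, by 1.5 kcal/mol, both in electronic energy in the gas phase. Second in line, set against B3LYP-D3(BJ)/def2-SVP, B3LYP/def2-SVP//B3LYP-D3(BJ)/def2-SVP raises the barrier, counted from the reactant at its lowest located minimum, by 1.4 kcal/mol, both in electronic energy in the gas phase. Third, set against B3LYP-D3(BJ)/def2-SVP, B3LYP-D3(BJ)/def2-TZVP//B3LYP-D3(BJ)/def2-SVP moves the barrier, counted from the reactant at its lowest located minimum, by 0.9 kcal/mol, which counts as about the same, both in electronic energy in the gas phase. Two levels remain, both with another functional in their names. For the first of the pair, set against B3LYP-D3(BJ)/def2-SVP, PBE0-D3(BJ)/def2-SVP//B3LYP-D3(BJ)/def2-SVP raises the barrier, counted from the reactant at its lowest located minimum, by 2.6 kcal/mol, both in electronic energy in the gas phase. For the second, set against B3LYP-D3(BJ)/def2-SVP, PBE0-D3(BJ)/def2-TZVP//B3LYP-D3(BJ)/def2-SVP raises the barrier, counted from the reactant at its lowest located minimum, by 1.6 kcal/mol, both in electronic energy in the gas phase.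

And the barriers themselves, in the same order? On the geometries optimised at B3LYP-D3(BJ)/def2-SVP, the saddle point's and those of the minima on both sides, the barrier in electronic energy above the reactant at its lowest located minimum in the gas phase comes to 28.2 kcal/mol at B3LYP-D3(BJ)/def2-SVP, 29.7 kcal/mol at B3LYP/6-31G(d), 29.6 kcal/mol at B3LYP/def2-SVP, 27.4 kcal/mol at B3LYP-D3(BJ)/def2-TZVP, 30.8 kcal/mol at PBE0-D3(BJ)/def2-SVP and 29.8 kcal/mol at PBE0-D3(BJ)/def2-TZVP.

What separates the two ends of the step, the closed ring and the open chain? Between `CC1(C)C(=O)C=C1C[Si](C)(C)C` and `CC(C)=C(C=C=O)C[Si](C)(C)C` the calculation finds a reaction energy of 2.1 kcal/mol in electronic energy between the separate, relaxed molecules of the two sides at B3LYP-D3(BJ)/def2-SVP in the gas phase. The first single point brings a reaction energy of 4.2 kcal/mol in electronic energy between the separate, relaxed molecules of the two sides at B3LYP/6-31G(d)//B3LYP-D3(BJ)/def2-SVP in the gas phase. The second brings a reaction energy of 3.4 kcal/mol in electronic energy between the separate, relaxed molecules of the two sides at B3LYP/def2-SVP//B3LYP-D3(BJ)/def2-SVP in the gas phase. From the third comes a reaction energy of 0.2 kcal/mol in electronic energy between the separate, relaxed molecules of the two sides at B3LYP-D3(BJ)/def2-TZVP//B3LYP-D3(BJ)/def2-SVP in the gas phase. The pair with the other functional remains, and its first member has a reaction energy of 6.9 kcal/mol in electronic energy between the separate, relaxed molecules of the two sides at PBE0-D3(BJ)/def2-SVP//B3LYP-D3(BJ)/def2-SVP in the gas phase. Its second member has a reaction energy of 5.1 kcal/mol in electronic energy between the separate, relaxed molecules of the two sides at PBE0-D3(BJ)/def2-TZVP//B3LYP-D3(BJ)/def2-SVP in the gas phase.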